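`C[C:9]([CH:7]=[CH2:6])=[CH2:8].N#C[C:1]#[C:2]C#N`

Both reactions join a substituted butadiene to the dicyano alkyne `N#C[C:1]#[C:2]C#N`, whose carbons C1 and C2 each bear a cyano group. In the diene the methylene ends C6 and C8 are the atoms that take up new bonds: C6-C1 forms and C8-C2 forms, and a ring of six atoms results. The one position that varies is C9, an inner carbon of the diene. It is bonded directly to C8 and to C7, and it receives no new bond itself. In `C=CC(=C)C` it carries a methyl group, in `C=CC(=C)[Si](C)(C)C` a trimethylsilyl group. The whole change for the methyl member reads `C[C:9]([CH:7]=[CH2:6])=[CH2:8].N#C[C:1]#[C:2]C#N>>C[C:9]1=[CH:7][CH2:6][C:1](C#N)=[C:2](C#N)[CH2:8]1`.

The forecaster reasoned that the barrier would depend on how well the diene hands electron density to the alkyne. It reasoned, mistakenly, that a carbon-silicon bond should feed the diene's pi system better than the carbon-hydrogen bonds of a methyl group; in fact the bond from C9 to silicon lies in the nodal plane of that pi system and cannot overlap with it. Empty orbitals on silicon were expected to take some of the supposedly donated density back. The size of the silyl group should hardly be felt next to a slender alkyne, in the forecaster's view, though reaching the reactive shape of the diene might cost somewhat more; that last point is probably mistaken, as a bulky group on an inner carbon usually makes that shape easier to reach. The forecaster expected the trimethylsilyl diene to have the lower barrier by a small margin.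

For the energies, the level is ωB97M-V/def2-TZVP//B3LYP-D3(BJ)/def2-SVP in the gas phase and the energies are given in electronic energy, unless something else is named; a barrier is counted from the separated molecules. The blind forecast that the trimethylsilyl member would have the lower barrier holds: the barrier in electronic energy above the separated molecules at ωB97M-V/def2-TZVP//B3LYP-D3(BJ)/def2-SVP in the gas phase for the methyl member, 15.3 kcal/mol, is higher than that for the trimethylsilyl member, 13.4 kcal/mol. On the size of the difference, the blind forecast of 1.0 kcal/mol for the gap by which the trimethylsilyl member would lie below the other, both barriers taken in electronic energy above the separated molecules at ωB97M-V/def2-TZVP//B3LYP-D3(BJ)/def2-SVP in the gas phase, came out 0.9 kcal/mol too small, which counts as a hit. In the calculation, the barrier in electronic energy above the separated molecules at ωB97M-V/def2-TZVP//B3LYP-D3(BJ)/def2-SVP in the gas phase of the trimethylsilyl member lies 1.9 kcal/mol below that of the methyl member.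

The varied group stands next to C8. The bond to ask about at each saddle point is C8-C2, beside its partner C6-C1. For charges and bond progress, the charges are IAO charges and the bond orders are of Wiberg's kind, in the IAO basis, at B3LYP-D3(BJ)/def2-SVP. The optimised structures show that C8-C2 at the transition state of the methyl member, 2.27 Å, is shorter than C6-C1, 2.36 Å, and that C8-C2 at the transition state of the trimethylsilyl member, 2.29 Å, is shorter than C6-C1, 2.38 Å. In the silyl case C8-C2 and C6-C1 are about equally far along at the transition state of the trimethylsilyl member. Set side by side, the two members are about the same in the C6-C1 distance, the C8-C2 distance, the charge on C6, the charge on C1 and the charge on C2, all at the transition state. At the atom beside the substituent, the charge on C8 at the transition state of the trimethylsilyl member, -0.22 e, is more positive than that at the transition state of the methyl member, -0.25 e. Along the path, the transition state is early in both members. At the end of the step, the reaction energy in electronic energy between the separate, relaxed molecules of the two sides at ωB97M-V/def2-TZVP//B3LYP-D3(BJ)/def2-SVP in the gas phase for the methyl member, -72.2 kcal/mol, is higher than that for the trimethylsilyl member, -73.6 kcal/mol. With the geometry's own method, the barrier in electronic energy above the separated molecules at B3LYP-D3(BJ)/def2-SVP in the gas phase for the methyl member, 10.8 kcal/mol, is higher than that for the trimethylsilyl member, 8.5 kcal/mol.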